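In `CC(=O)Oc1cccc(-[c:5]2[n:9][s:7][c:2](=O)[o:4]2)c1>>CC(=O)Oc1cccc([C:5]#[N+:9][S-:7])c1.O=[C:2]=[O:4]`, C5 carries a benzene ring, and that ring bears an acetoxy group in the meta position relative to C5. The acetoxy group is an acetate ester, joined to the benzene ring through its single-bonded oxygen. C5 itself belongs to a five-membered ring that runs through C5, N9, S7, C2 and O4, with O4 joined back to C5. This ring holds three heteroatoms: a nitrogen, a sulfur and an oxygen. Neither N9 nor S7 bears a substituent, and the only group outside the ring at C2 is a carbonyl oxygen. C2 is a carbonyl carbon flanked by the ring sulfur S7 and the ring oxygen O4, and C5 lies between N9 and O4. The reactant is one neutral molecule, and the products are two. In the reaction C5-O4 breaks and S7-C2 breaks, which splits the five-membered ring into two fragments. One fragment is carbon dioxide, made of C2, O4 and the carbonyl oxygen, and in it C2-O4 rises to a double bond. In the other fragment C5-N9 is drawn as a triple bond, N9 bears a formal positive charge, and S7 is a terminal atom with a formal negative charge. For this reaction's class there is a card (a summary in numbers, counted over reactions of one class), made from 41 reactions that we computed ourselves; as drawn, each is a loss of carbon dioxide from a 1,3,4-oxathiazol-2-one to a nitrile sulfide; all of them start from a 5-phenyl-1,3,4-oxathiazol-2-one with a group in the meta position. Measured from the minimum at the reactant end of the path, every barrier here is an electronic energy at ωB97M-V/def2-TZVP//B3LYP-D3(BJ)/def2-SVP in the gas phase. Eight of ten barriers of the card lie between 40.7 kcal/mol and 41.9 kcal/mol; the median is 41.3 kcal/mol. For a member left out, the estimate by the others' median lies 0.5 kcal/mol from its calculated barrier on the mean; it comes within two kcal/mol for 100% of the members. The other members' median gives this reaction 41.2 kcal/mol. This reaction's calculated barrier is 41.6 kcal/mol. Of the card's barriers eight in ten fill a range, and this one lies inside it. By 0.4 kcal/mol the estimate is too low: a miss about as large as the card's mean error, 0.5 kcal/mol. At the saddle point, for C5-O4 the card's middle eight tenths run from 2.05 Å to 2.06 Å, the card's estimate is 2.05 Å, the calculated length 2.05 Å; for S7-C2 the card's middle eight tenths run from 2.18 Å to 2.20 Å, the card's estimate is 2.19 Å, the calculated length 2.20 Å.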